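`O=[C:7]=[CH:5]Br.C[CH:9]=[O:6]`

Two new bonds have to be made here: C5-C9 and C7-O6. In the same step, C5-C7 drops to a single bond and C9-O6 drops to a single bond. The partners are bromoketene, `O=[C:7]=[CH:5]Br`, and acetaldehyde, `C[CH:9]=[O:6]`. C5 carries the bromine and one hydrogen, and C7 is the ketene carbon that carries the oxygen. C9 is the aldehyde carbon, with the methyl group on it, and O6 is the aldehyde oxygen. Joining the two molecules at those places gives `C[C@H]1OC(=O)[C@@H]1Br`. That drawn product is a four-membered ring with one oxygen in the ring and a carbonyl group beside that oxygen.

Any computed barrier for this step belongs to some level of theory, and a chemist reading one wants to know which. The saddle point was located at B3LYP-D3(BJ)/def2-SVP, and the minima on both sides were optimised at that level too. The other two levels are single points on those same structures. How high is the barrier at the level of the geometries? What does going to B3LYP-D3(BJ)/def2-TZVP do to it? And what does going to M06-2X/6-31G(d) do?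

Barriers are counted from the separated molecules; unless something else is named they are given in electronic energy, in the gas phase, at B3LYP-D3(BJ)/def2-SVP. Start with the change of basis set alone. The calculation has it that going from B3LYP-D3(BJ)/def2-SVP to B3LYP-D3(BJ)/def2-TZVP//B3LYP-D3(BJ)/def2-SVP, in electronic energy in the gas phase, raises the barrier, counted from the separated molecules, by 2.5 kcal/mol. Now take the change of functional and basis set at once. Here the computed result is that going from B3LYP-D3(BJ)/def2-SVP to M06-2X/6-31G(d)//B3LYP-D3(BJ)/def2-SVP, in electronic energy in the gas phase, raises the barrier, counted from the separated molecules, by 2.5 kcal/mol. Beside the shifts, a reader of a paper wants the barrier itself, level by level. In these calculations, on the geometries optimised at B3LYP-D3(BJ)/def2-SVP, the saddle point's and those of the minima on both sides, the barrier in electronic energy above the separated molecules in the gas phase comes to 13.8 kcal/mol at B3LYP-D3(BJ)/def2-SVP, 16.3 kcal/mol at B3LYP-D3(BJ)/def2-TZVP and 16.3 kcal/mol at M06-2X/6-31G(d).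

Now the other end of the step, with the ring product set against the two starting molecules. For the step as a whole, the calculation arrives at a reaction energy in electronic energy between the separate, relaxed molecules of the two sides at B3LYP-D3(BJ)/def2-SVP in the gas phase that comes to -36.0 kcal/mol. Next in the same order stands a reaction energy in electronic energy between the separate, relaxed molecules of the two sides at B3LYP-D3(BJ)/def2-TZVP//B3LYP-D3(BJ)/def2-SVP in the gas phase that comes to -30.7 kcal/mol. Last comes a reaction energy in electronic energy between the separate, relaxed molecules of the two sides at M06-2X/6-31G(d)//B3LYP-D3(BJ)/def2-SVP in the gas phase that comes to -41.3 kcal/mol.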